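What has to happen to the bonds when `CO/[C:9]([CH:2]=[CH2:1])=[CH:5]/[CH:4]=[C:3]=O>>CO[C:9]1=[CH:2][CH2:1][C:3](=O)[CH:4]=[CH:5]1` runs from left to right?

C3-C1 is the bond to be made, and no bond has to be broken. As drawn, from left to right, this step is a six-electron ring closure of a dienylketene to a cyclohexa-2,4-dienone. The reactant is an open chain. C3 is the ketene carbon, double-bonded to its oxygen and to C4; C5 is double-bonded to C9, which bears the methoxy group, and C9 also carries the vinyl arm of C2 and the terminal methylene C1. In the same step, C3-C4 drops to a single bond, C4-C5 rises to a double bond, C5-C9 drops to a single bond, C9-C2 rises to a double bond and C2-C1 drops to a single bond. The product has a new six-membered ring, in which C3 is a ketone carbon and C1 a methylene carbon bonded to it.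

The geometries come from B3LYP-D3(BJ)/def2-SVP; the barriers, electronic energies in the gas phase, count from the reactant at its lowest located minimum. Between M06-2X/def2-TZVP and ωB97M-V/def2-TZVP this step's barrier moves by -0.7 kcal/mol: from 17.1 kcal/mol to 16.4 kcal/mol. Its class, 115 steps computed alike, has a median of -0.7 kcal/mol for that change, with eight of ten from -1.1 kcal/mol to -0.4 kcal/mol: this step lies inside that span. What to allow for on a next step of this class computed alike: 0.4 kcal/mol around the barrier at M06-2X/def2-TZVP with the class's median added, as in eight of ten or more of these steps. On this step itself the barrier at M06-2X/def2-TZVP lies 0.7 kcal/mol from the one at ωB97M-V/def2-TZVP; the median added brings it to 16.4 kcal/mol, 0.0 kcal/mol away: within the allowance. This step belongs to the 115 steps counted.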